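The bonds to be broken in `CC[n:1]1[n:3][c:9](-c2cccc(C(F)(F)F)c2)[o:5][c:8]1=O>>CC[N-:1][N+:3]#[C:9]c1cccc(C(F)(F)F)c1.O=[C:8]=[O:5]` are C9-O5 and N1-C8, and both lie in one ring. The step drawn here, read from left to right, is a loss of carbon dioxide from a 1,3,4-oxadiazol-2(3H)-one to a nitrile imine. The reactant, `CC[n:1]1[n:3][c:9](-c2cccc(C(F)(F)F)c2)[o:5][c:8]1=O`, is a five-membered ring that runs from N1 through N3, C9, O5 and C8 back to N1. N1 carries an ethyl group, and N3 has no substituent. C9 is doubly bonded to N3 and carries a phenyl ring whose meta position holds a trifluoromethyl group. O5 is the ring oxygen, bridging C9 and C8. C8 is a carbonyl carbon: beside its two ring bonds it bears an exocyclic oxygen through a double bond. Cutting the two ring bonds separates a three-atom piece, made of O5, C8 and the carbonyl oxygen, from a chain of N1, N3 and C9. No bond forms between atoms that start out apart. The three-atom piece leaves as `O=[C:8]=[O:5]`, in which C8-O5 rises to a double bond and C8 bears two double bonds to oxygen. The chain is `CC[N-:1][N+:3]#[C:9]c1cccc(C(F)(F)F)c1`: C9-N3 is now a triple bond, N3 bears a formal positive charge, and N1, with its ethyl group, bears a formal negative charge. C9 has two neighbours, the phenyl ring and N3. The two formal charges cancel, and this product is neutral overall. Gas phase, electronic energies, barriers from the reactant at its lowest located minimum; the geometries come from B3LYP-D3(BJ)/def2-SVP. At B3LYP-D3(BJ)/def2-SVP this step's barrier is 55.4 kcal/mol, at ωB97M-V/def2-TZVP 61.6 kcal/mol: a move by +6.2 kcal/mol. Computed alike, 111 steps of its class show a median move of +5.7 kcal/mol; the middle eight tenths reach from +5.0 kcal/mol to +6.7 kcal/mol: this step lies inside that span. For a next step computed alike expect the barrier at ωB97M-V/def2-TZVP within 1.0 kcal/mol of its barrier at B3LYP-D3(BJ)/def2-SVP plus the class's median: of the steps counted, eight of ten or more bear that out. This step's own barriers, 55.4 kcal/mol at B3LYP-D3(BJ)/def2-SVP and 61.6 kcal/mol at ωB97M-V/def2-TZVP, differ by 6.2 kcal/mol; the sum with the median is 61.1 kcal/mol, 0.5 kcal/mol the distance left: within the allowance. This step is itself among the 111 steps counted.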